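What sits on the atoms that must react? The azide `C=C[N:3]=[N+:8]=[N-:9]` has a chain of three nitrogens: N3 carries the vinyl group, N8 stands in the middle, and N9 is the terminal nitrogen with no substituent. The alkyne `c1cncc(C[C:5]#[CH:1])c1` has a triple bond between C1 and C5: C1 carries a hydrogen, and C5 carries the methylene group that links it to the pyridine ring. Each molecule has one substituted end and one bare end, and the fork lies in how those four atoms pair up.

What has to be known to tell the two ways apart? Only which nitrogen meets which carbon. On one path, `C=C[N:3]=[N+:8]=[N-:9].c1cncc(C[C:5]#[CH:1])c1>>C=C[n:3]1[n:8][n:9][cH:1][c:5]1Cc1cccnc1`, N3-C5 forms and N9-C1 forms, and the product `C=Cn1nncc1Cc1cccnc1` carries the vinyl group and the pyridylmethyl group on neighbouring ring atoms. That is the substituted carbon at substituted nitrogen path. On the other, `C=C[N:3]=[N+:8]=[N-:9].c1cncc(C[C:5]#[CH:1])c1>>C=C[n:3]1[n:8][n:9][c:5](Cc2cccnc2)[cH:1]1`, N3-C1 forms and N9-C5 forms, and in the product `C=C[n:3]1[cH:1][c:5](Cc2cccnc2)[n:9][n:8]1` C1 stands between N3 and C5 in the ring. That is the substituted carbon at terminal nitrogen path. As drawn, no bond breaks on either path, and the same two molecules start both.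

What could be said before any calculation? The forecaster judged that electronic effects would lean only slightly toward N9 meeting C1. It reasoned that on the path joining N3 to C5 the vinyl group would have to approach the carbon bearing the pyridylmethyl group. The forecaster reasoned that this approach would carry a penalty. The forecaster expected that the two barriers would lie close together. The forecaster expected that the path joining N9 to C5 would have the lower barrier.

The level is ωB97M-V/def2-TZVP//B3LYP-D3(BJ)/def2-SVP in the gas phase, the energies are given in electronic energy and a barrier is counted from the separated molecules, unless something else is named. On the order of the two barriers, the blind forecast that the substituted carbon at terminal nitrogen path would have the lower barrier does not hold: the barrier in electronic energy above the separated molecules at ωB97M-V/def2-TZVP//B3LYP-D3(BJ)/def2-SVP in the gas phase on the substituted carbon at substituted nitrogen path, 18.7 kcal/mol, is lower than that on the substituted carbon at terminal nitrogen path, 20.7 kcal/mol. The blind forecast of 1.2 kcal/mol for the gap by which the substituted carbon at terminal nitrogen path would lie below the other, both barriers taken in electronic energy above the separated molecules at ωB97M-V/def2-TZVP//B3LYP-D3(BJ)/def2-SVP in the gas phase, came out 3.2 kcal/mol too large.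

What separation does that leave between the two saddle points? The barrier in electronic energy above the separated molecules at ωB97M-V/def2-TZVP//B3LYP-D3(BJ)/def2-SVP in the gas phase of the substituted carbon at substituted nitrogen path lies 2.0 kcal/mol below that of the substituted carbon at terminal nitrogen path. In the calculation, the substituted carbon at substituted nitrogen path is favoured over the substituted carbon at terminal nitrogen path, of the paths computed.

A barrier is one number, and a sceptic wants to see the structures behind it. What has to be known next is how far each forming bond has come at each saddle point. By bond order is meant the Wiberg bond order in the IAO basis, at B3LYP-D3(BJ)/def2-SVP. Take the path that joins N3 to C5: N3-C5 has covered 20% of the way to its product bond order at the transition state of the substituted carbon at substituted nitrogen path, and N9-C1 has covered 25% of the way to its product bond order. Then the path that joins N3 to C1: N3-C1 has covered 22% of the way to its product bond order at the transition state of the substituted carbon at terminal nitrogen path, and N9-C5 has covered 23% of the way to its product bond order. N9-C5 and N3-C1 are about equally far along at the transition state of the substituted carbon at terminal nitrogen path.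

Do the two forming bonds keep pace with each other on each path? The synchronicity at the transition state of the substituted carbon at terminal nitrogen path, 0.98, is larger than that at the transition state of the substituted carbon at substituted nitrogen path, 0.89. And where on the way from reactants to product do the saddle points stand? The transition state is early in both paths. Setting the two side by side, the mean share of their change in bond order that the two forming bonds have made at the transition state of the substituted carbon at terminal nitrogen path, 22%, and that at the transition state of the substituted carbon at substituted nitrogen path, 23%, are about the same.

Do the products set the paths apart? The reaction energy in electronic energy between the separate, relaxed molecules of the two sides at ωB97M-V/def2-TZVP//B3LYP-D3(BJ)/def2-SVP in the gas phase on the substituted carbon at terminal nitrogen path, -73.3 kcal/mol, and that on the substituted carbon at substituted nitrogen path, -72.6 kcal/mol, are about the same.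

One check remains, on the same two saddle points. The barrier in electronic energy above the separated molecules at B3LYP-D3(BJ)/def2-SVP in the gas phase on the substituted carbon at terminal nitrogen path, 14.4 kcal/mol, is higher than that on the substituted carbon at substituted nitrogen path, 12.0 kcal/mol.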